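This case begins with a forecaster who has the drawn structures, the list of bonds that change, the level and the medium, and who has no number of the calculation: no energy and no distance. What stays hidden from such a reader is how high the step climbs and where on its path the transition state stands. The step as drawn is `C[CH:9]=[N+:4]=[N-:1].CN(C)C(=O)[CH:5]=[C:7](C)C>>CN(C)C(=O)[C@@H:5]1[N:1]=[N:4][C@@H:9](C)[C:7]1(C)C`. As drawn, from left to right, this step is a 1,3-dipolar cycloaddition of a diazo compound to an alkene. Partner A is `C[CH:9]=[N+:4]=[N-:1]`, which bears N1, N4 and C9, and partner B is `C[C:7](C)=[CH:5]C(=O)N(C)C`, which bears C5 and C7.

The drawing itself settles a good deal. C5 carries one hydrogen and the dimethylamide group, C7 carries two methyl groups, and C9 carries one hydrogen and one methyl group. N1 is the terminal nitrogen of partner A, and N4 is the nitrogen bonded to C9. Two bonds form, C9-C7 and N1-C5. C9-N4 drops to a single bond, and C7-C5 drops to a single bond. In the product a five-membered ring runs from C5 through N1, N4, C9 and C7 back to C5, with a double bond between N1 and N4.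

The forecaster reasoned that the nucleophilic diazo carbon C9 would seek the electron-poor carbon C7. It reasoned that N1 would then close onto C5. The forecaster argued that the two methyl groups on C7 and the methyl group on C9 would slow the step. It expected these groups to hold back the C9-C7 contact, so that this contact would stay somewhat longer than N1-C5 at the saddle point. The dimethylamide group was thought to be a weaker acceptor than an ester, and this too should raise the barrier. The binding of the complex of the two partners would also have to be paid back. The forecaster judged that the transition state would be central on the path. It guessed one figure for the barrier and one for each of the two forming bonds.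

The discussion now turns to the calculation, and what follows concerns this one step and this one path. Along the path the bonds change in one stage. The motion across the saddle point appears as a single imaginary frequency of 422i cm-1. Of the stretching of the two forming bonds in the imaginary mode, C9-C7 makes up 70%, and of the stretching of the two forming bonds in the imaginary mode, N1-C5 makes up 30%.

The distances come next. Two values describe the bond between the carbons: C9-C7 at 1.55 Å at the product end of the path and C9-C7 at 2.15 Å at the transition state. The forecast of 2.40 Å for C9-C7 proved 0.25 Å too long. The bond between nitrogen and carbon has its own two values: N1-C5 at 1.51 Å at the product end of the path and N1-C5 at 2.43 Å at the transition state. The forecast of 2.25 Å for N1-C5 proved 0.18 Å too short.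

Distances call for a second measure. By bond order is meant the Wiberg bond order in the IAO basis, by charge the IAO charge, at B3LYP-D3(BJ)/def2-SVP. How far have the two forming bonds come at the saddle point? The optimised structure has a C9-C7 bond order of 0.39 at the transition state and an N1-C5 bond order of 0.24. Within the partners themselves stand a C9-N4 bond order of 1.24, a C7-C5 bond order of 1.45 and an N4-N1 bond order of 2.31. C9-C7 has made 41% of its change in bond order, and N1-C5 has made 25% of its change in bond order. The two forming bonds also yield a synchronicity of 0.76 at the transition state. On average the two forming bonds stand at 33% of their change in bond order at the transition state. The blind forecast that the transition state would be central does not hold: this is an early transition state.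

The energies remain. Unless something else is named, an energy here is an electronic energy at ωB97M-V/def2-TZVP on geometries from B3LYP-D3(BJ)/def2-SVP in the gas phase and a barrier is counted from the complex of the two partners. The frontier orbitals of the two molecules open this part of the account. Partner A has the HOMO of partner A at -5.7 eV at B3LYP-D3(BJ)/def2-SVP and the LUMO of partner A at -1.2 eV at B3LYP-D3(BJ)/def2-SVP. Partner B has the HOMO of partner B at -6.4 eV at B3LYP-D3(BJ)/def2-SVP and the LUMO of partner B at -0.7 eV at B3LYP-D3(BJ)/def2-SVP. The gap from the HOMO of partner A to the LUMO of partner B at B3LYP-D3(BJ)/def2-SVP, 5.0 eV, and the gap from the HOMO of partner B to the LUMO of partner A at B3LYP-D3(BJ)/def2-SVP, 5.2 eV, are about the same.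

The cost of reaching the saddle point can be divided between the partners. The electronic distortion energy of partner B at B3LYP-D3(BJ)/def2-SVP in the gas phase, 12.8 kcal/mol, is smaller than that of partner A, 17.6 kcal/mol. The 17.6 kcal/mol of electronic energy to distort partner A, the 12.8 kcal/mol of electronic energy to distort partner B and the electronic interaction energy of -21.5 kcal/mol between them add up to the barrier of 8.9 kcal/mol in electronic energy above the separated molecules at B3LYP-D3(BJ)/def2-SVP in the gas phase. The closure of the ring comes with a -30.8 kcal/mol reaction energy between the minima at the two ends of the path, in electronic energy at ωB97M-V/def2-TZVP//B3LYP-D3(BJ)/def2-SVP in the gas phase. For the climb itself, the calculation arrives at a barrier of 18.6 kcal/mol above the complex of the two partners, in electronic energy at ωB97M-V/def2-TZVP//B3LYP-D3(BJ)/def2-SVP in the gas phase. The blind forecast of 18.0 kcal/mol for the barrier in electronic energy above the complex of the two partners at ωB97M-V/def2-TZVP//B3LYP-D3(BJ)/def2-SVP in the gas phase proved 0.6 kcal/mol too low, which counts as a hit.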